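`C1CC1[N+:8](=[CH2:5])[O-:7].c1coc([C:1]#[N:6])n1>>c1coc([C:1]2=[N:6][CH2:5][N:8](C3CC3)[O:7]2)n1`

`C1CC1[N+:8](=[CH2:5])[O-:7].FC(F)(F)[C:1]#[N:6]>>FC(F)(F)[C:1]1=[N:6][CH2:5][N:8](C2CC2)[O:7]1`

Read from left to right, both reactions drawn here are of one class: each is a 1,3-dipolar cycloaddition of a nitrone to a cyano group.

One change between the two drawings: the group on C1. The oxazol-2-yl member has an oxazole ring there, joined through the ring carbon between its oxygen and its nitrogen; the trifluoromethyl member has a carbon bearing three fluorines. Either way the group sits directly on C1, a reacting atom that gains a bond. Everything else is shared. The nitrone is the same molecule in both: methylene carbon C5 is double-bonded to N8, and N8 carries a formal plus charge, a cyclopropyl ring and O7, which has a formal minus charge. The other molecule is a cyano compound, with C1 triple-bonded to N6. Two bonds form, C5-N6 and O7-C1, and neither reaction as drawn breaks a bond outright. C5-N8 drops to a single bond. N6-C1 goes from triple to double. Each product is a neutral five-membered ring running O7, C1, N6, C5, N8, with the cyclopropyl ring on N8 and C5 a methylene between N6 and N8.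

All barriers here are electronic energies from one level, B3LYP-D3(BJ)/def2-SVP; at 1.0 kcal/mol or less a gap counts as too close to call; for either member a barrier is the height above the separated molecules; each structure is the one optimised in the gas phase, with the solvent model added by a single-point calculation.

For the oxazol-2-yl member the barrier in the gas phase is 9.5 kcal/mol, for the trifluoromethyl member it is 3.2 kcal/mol, a gap of 6.3 kcal/mol with the trifluoromethyl member as the lower.

The oxazol-2-yl member's barrier stands at 12.5 kcal/mol and the trifluoromethyl member's at 4.3 kcal/mol in a conductor-like polarizable continuum model of acetonitrile, a gap of 8.2 kcal/mol with the trifluoromethyl member as the lower.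

Set against the gas phase, the conductor-like model of acetonitrile moves the oxazol-2-yl member's barrier by +3.0 kcal/mol and the trifluoromethyl member's by +1.1 kcal/mol; the gap between the two, counted as the trifluoromethyl member's barrier less the oxazol-2-yl member's, changes from -6.3 kcal/mol to -8.2 kcal/mol, by 1.9 kcal/mol.

Taking the counted pairs of the class together, 36 pairs of 31 reactions, 4.1 kcal/mol is the median size of a barrier's move and 1.1 kcal/mol that of a gap's; eight of ten gaps move by 2.8 kcal/mol or less; of the 26 pairs whose gap is called in the gas phase, the order in the conductor-like model of acetonitrile is the same in 23, the reverse in none and too close to call in 3; the count takes in this pair too.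

Turning to a further pair of the class, what the gap is in the gas phase serves as the estimate in the conductor-like model of acetonitrile, and eight of ten stay within 2.8 kcal/mol of that; a barrier by itself moves by 4.1 kcal/mol in the median, at least twice as far as a gap (1.1 kcal/mol); the 2.8 kcal/mol comes from the spread of the gaps' moves and says nothing of the error of the continuum model.

Worked on this pair: a move of 1.9 kcal/mol, within the allowance of 2.8 kcal/mol; the pair's order holds: the trifluoromethyl member has the lower barrier in the gas phase and in the conductor-like model of acetonitrile.

How often such an estimate holds was counted on some computed cases of the class; for further cases it may hold less often.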